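Which bonds have to be made and broken across `C[C:7](C)(CC#N)[C:2](=O)[N:9]=[N+:5]=[N-:8]>>C[C:7](C)(CC#N)[N:9]=[C:2]=O.[N:5]#[N:8]`, and what does each side of the step hold?

The step drawn here, read from left to right, is a Curtius rearrangement.

One bond has to be made and two have to be broken: C7-N9 forms, while C7-C2 and N9-N5 break. The left side is a single molecule, the acyl azide `C[C:7](C)(CC#N)[C:2](=O)[N:9]=[N+:5]=[N-:8]`. Its carbonyl carbon C2 stands between C7 and N9. From N9 the azide chain runs on through N5 to N8, with a formal positive charge on N5 and a formal negative charge on N8. C7 is a quaternary carbon: beside C2 it carries two methyl groups and a cyanomethyl group.

The right side holds two molecules, the isocyanate `C[C:7](C)(CC#N)[N:9]=[C:2]=O` and dinitrogen `[N:5]#[N:8]`. In the isocyanate, N9 stands between C7 and C2, and C7 carries this nitrogen where it carried the carbonyl carbon. C2-N9 rises to a double bond, and C2 ends with two neighbours, N9 and its oxygen, each doubly bonded. Dinitrogen is made of N5 and N8, the two outer atoms of the azide chain, and N5-N8, drawn double on the left, is drawn triple on the right. No formal charge remains anywhere on the right side.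

Each reaction energy is the difference between the separate, relaxed molecules of the two sides: what the product side has, less what the reactant side has; throughout this class one molecule becomes two; everything here is at B3LYP-D3(BJ)/def2-SVP in the gas phase, the geometries and harmonic frequencies too; free energies are for ideal gases at 298.15 K, each species at 1 atm. This step's reaction energy: -45.4 kcal/mol in electronic energy, -58.3 kcal/mol in free energy; the correction is -12.9 kcal/mol. The entropy term alone comes to -11.2 kcal/mol: two molecules move and turn freely where one did, and what was vibration is now free motion; beside the entropy term stands -1.7 kcal/mol of zero-point energy and thermal enthalpy. Class aside, over 8,144 computed steps in which one molecule becomes two, none larger than 24 non-hydrogen atoms, around a median of -15.1 kcal/mol, four in five of the corrections lie from -17.1 kcal/mol to -13.3 kcal/mol; for a step whose class is not counted, that gives: electronic reaction energy less 15.1 kcal/mol, margin 2.0 kcal/mol. The margin is too narrow for some kinds of splitting, though, which take off about 18 kcal/mol. Within the class, over 224 counted steps, the correction has its median at -12.7 kcal/mol; -13.3 kcal/mol to -12.0 kcal/mol holds four of five; the step told here stands inside that range. On a further step of the class the estimate of the reaction energy in free energy is its electronic reaction energy less 12.7 kcal/mol, give or take 0.7 kcal/mol (how far that range reaches from its median); it is the correction's spread that the margin measures: how accurate the reaction energy is at this level is another matter. This step by the coarser rule: -60.5 kcal/mol, against -58.3 kcal/mol from the calculation, a gap of 2.2 kcal/mol, outside that rule's margin of 2.0 kcal/mol. With the class's median instead, -45.4 kcal/mol less 12.7 kcal/mol makes -58.1 kcal/mol, 0.2 kcal/mol away from the computed -58.3 kcal/mol, inside the class's margin of 0.7 kcal/mol; on this step the class's rule is the closer of the two. B3LYP-D3(BJ)/def2-SVP puts this step's electronic reaction energy too high: on the same geometries ωB97M-V/def2-TZVP gives -54.5 kcal/mol.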